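Groups on the reacting atoms, read from `CO[C@H:2]1[C:9](=O)[CH:5]=[C:4]1c1ccccc1Cl>>CO/[CH:2]=[C:4](\c1ccccc1Cl)[CH:5]=[C:9]=O`: C2 carries a methoxy group and one hydrogen, C9 is a carbonyl carbon, C5 carries one hydrogen, and C4 carries an ortho-chlorophenyl group. The step drawn here, read from left to right, is an electrocyclic ring opening of a cyclobutenone to a vinylketene.

The reactant is a neutral four-membered carbocycle holding one ketone and one ring double bond. Going round it by labels: C2 is joined to C9 and to C4, C9 is joined to C5, and C5 is joined to C4 by the ring double bond. The methoxy-bearing carbon therefore lies between the carbonyl carbon and the aryl-bearing alkene carbon. C2 is the one stereocentre drawn. The chlorine stands on the aryl ring, on the carbon next to the one attached to C4.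

One bond is lost outright: C9-C2 breaks. No bond forms between atoms that were unconnected, so the other three changes are all among neighbours already joined. C9-C5 rises to a double bond, C4-C2 rises to a double bond, and C5-C4 drops to a single bond.

The product, `CO/[CH:2]=[C:4](/[CH:5]=[C:9]=O)c1ccccc1Cl`, is an open chain with no ring left apart from the aryl ring. New in it are the ketene unit, where C9 bears double bonds to C5 and to its oxygen, and the enol ether double bond between C2 and C4. The stereocentre at C2 is gone. Across that new double bond, the methoxy group is drawn on the same side as the aryl group and opposite C5.

Barriers from the reactant at its lowest located minimum, in electronic energy, in the gas phase, on geometries optimised at B3LYP-D3(BJ)/def2-SVP. 22.9 kcal/mol at B3LYP-D3(BJ)/def2-SVP, 25.5 kcal/mol at ωB97M-V/def2-TZVP: this step's barrier moves by +2.6 kcal/mol between the two. For that change the class's median is +3.4 kcal/mol over 578 steps computed alike; eight of ten lie between +2.4 kcal/mol and +4.4 kcal/mol; this step lies inside that span. Add the class's median to a barrier at B3LYP-D3(BJ)/def2-SVP: in eight of ten or more of these steps the sum lay within 1.0 kcal/mol of the barrier at ωB97M-V/def2-TZVP; on a next step of the class allow for as much. Tried on this step: 26.3 kcal/mol expected, 25.5 kcal/mol found at ωB97M-V/def2-TZVP: off by 0.8 kcal/mol, inside the allowance.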